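The reactant `O=C(C(F)(F)F)/[CH:2]=[CH:4]/[O:3][CH2:9][CH:1]=[CH2:7]` carries its trifluoroacetyl group on C2, one end of the double bond between C2 and C4. The other end, C4, holds one hydrogen and is bonded to O3. O3 is bonded to C9, the methylene carbon of an allyl group, and beyond C9 come C1 and the terminal methylene carbon C7, joined by the second double bond. Only hydrogens sit on C9, C1 and C7.

The drawing fixes what has to happen. C2-C7 forms and O3-C9 breaks. C4-O3 rises to a double bond, C9-C1 rises to a double bond, C2-C4 drops to a single bond and C1-C7 drops to a single bond. The six atoms C2, C4, O3, C9, C1 and C7 make up the ring of the transition state. Two paths share this list of bonds and go by the names boat and chair, after the shape of that ring; in both transition states the carbonyl of the trifluoroacetyl group is s-cis to the reacting C2-C4 double bond. As drawn, the boat path leads to `[CH2:9]=[CH:1][CH2:7][C@H:2]([CH:4]=[O:3])C(=O)C(F)(F)F` and the chair path to `[CH2:9]=[CH:1][CH2:7][C@@H:2]([CH:4]=[O:3])C(=O)C(F)(F)F`, but these two products are mirror images, and each path gives both.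

The forecaster reasoned that an open chain with no ring constraint would favour the chair arrangement. The chair was expected to keep the forming and breaking bonds staggered. The forecaster argued that the boat would impose eclipsing between C4 and C1 and their hydrogens, along with a flagpole-like contact between the hydrogens on those two atoms. The forecaster thought that the trifluoroacetyl group would affect both paths alike. Only hydrogens on the allyl part should leave these penalties unopposed. The forecaster judged that an electron-poor, early and loose transition state would be less sensitive to eclipsing than that of an unactivated ether, and that the chair preference would be reduced for that reason. The forecaster expected that the chair path would have the lower barrier and that the gap could be named as a single figure.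

Energies are given in electronic energy at ωB97M-V/def2-TZVP//B3LYP-D3(BJ)/def2-SVP in the gas phase, unless something else is named, and a barrier is counted from the reactant at its lowest located minimum. On the order of the two barriers, the blind forecast that the chair path would have the lower barrier holds: the barrier in electronic energy above the reactant at its lowest located minimum at ωB97M-V/def2-TZVP//B3LYP-D3(BJ)/def2-SVP in the gas phase on the chair path, 34.2 kcal/mol, is lower than that on the boat path, 37.6 kcal/mol. The blind forecast of 4.0 kcal/mol for the gap by which the chair path would lie below the other, both barriers taken in electronic energy above the reactant at its lowest located minimum at ωB97M-V/def2-TZVP//B3LYP-D3(BJ)/def2-SVP in the gas phase, came out 0.6 kcal/mol too large, which counts as a hit. Set side by side, the barrier in electronic energy above the reactant at its lowest located minimum at ωB97M-V/def2-TZVP//B3LYP-D3(BJ)/def2-SVP in the gas phase of the boat path lies 3.4 kcal/mol above that of the chair path. The chair path is favoured over the boat path, of the paths computed. For the change from reactant to product, the reaction energy in electronic energy between the separate, relaxed molecules of the two sides at ωB97M-V/def2-TZVP//B3LYP-D3(BJ)/def2-SVP in the gas phase on the chair path, -8.0 kcal/mol, and that on the boat path, -8.0 kcal/mol, are about the same.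

The transition states come next. By bond order is meant the Wiberg bond order in the IAO basis, by charge the IAO charge, at B3LYP-D3(BJ)/def2-SVP. The transition state is central in both paths, and the two paths are about the same in the C2-C7 distance, the charge on C2, the charge on O3, the charge on C9 and the charge on C7, all at the transition state. The optimised chair structure shows C2-C7 at 2.40 Å and O3-C9 at 1.99 Å at the chair transition state. At the chair transition state, C2-C7 is less advanced than O3-C9. The optimised boat structure shows C2-C7 at 2.42 Å and O3-C9 at 2.05 Å at the boat transition state, and O3-C9 is further along than C2-C7 at the boat transition state. Placing the two structures beside each other, O3-C9 at the chair transition state, 1.99 Å, is shorter than that bond at the boat transition state, 2.05 Å.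

Does the distance at the transition state go along with the barrier here?

In this pair the lower barrier in electronic energy above the reactant at its lowest located minimum at ωB97M-V/def2-TZVP//B3LYP-D3(BJ)/def2-SVP in the gas phase goes with the shorter O3-C9 distance at the transition state.

One further comparison remains, on the barriers themselves. The barrier in electronic energy above the reactant at its lowest located minimum at B3LYP-D3(BJ)/def2-SVP in the gas phase on the boat path, 31.1 kcal/mol, is higher than that on the chair path, 28.8 kcal/mol.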